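In `Br[c:6]1o[cH:1][cH:2][cH:5]1` the bromine sits on C6, a ring carbon next to the ring oxygen; C1, on the other side of that oxygen, carries only hydrogen, as do C2 and C5 between them. In `C/[CH:8]=[CH:7]\C#N` the cyano group stands on C7 and the methyl group on C8, the two carbons of the double bond. The product `C[C@@H:8]1[C@@H:1]2O[C@@:6](Br)([CH:5]=[CH:2]2)[C@@H:7]1C#N` shows what has to happen. C6-C7 forms and C1-C8 forms, so the carbon with bromine is joined to the carbon with the cyano group, and the unsubstituted C1 to the carbon with the methyl group. C6-C5 drops to a single bond, C2-C1 drops to a single bond, C7-C8 drops to a single bond, and C5-C2 rises to a double bond. At the transition state the reacting atoms form a ring of six atoms, in the exo arrangement. How high is this saddle point, and how does the answer depend on the kind of energy in which it is quoted? A convention comes before any value: unless something else is named, an energy here is an electronic energy at ωB97M-V/def2-TZVP on geometries from B3LYP-D3(BJ)/def2-SVP in the gas phase, and a barrier is counted from the separated molecules. On that footing the calculation finds a 22.7 kcal/mol barrier in electronic energy above the separated molecules at ωB97M-V/def2-TZVP//B3LYP-D3(BJ)/def2-SVP in the gas phase. The next kind of energy includes the vibrational ground level, and going from electronic energy to electronic energy with zero-point energy at B3LYP-D3(BJ)/def2-SVP in the gas phase raises the barrier, counted from the separated molecules, by 1.2 kcal/mol. With thermal terms the climb is quoted as a 23.3 kcal/mol barrier in enthalpy above the separated molecules at ωB97M-V/def2-TZVP//B3LYP-D3(BJ)/def2-SVP in the gas phase. What does the step to free energy do, given that two molecules become one species at the saddle point? In the harmonic treatment, going from electronic energy to free energy (harmonic, 1 atm) at B3LYP-D3(BJ)/def2-SVP in the gas phase raises the barrier, counted from the separated molecules, by 14.7 kcal/mol. The same saddle point then stands at a 37.4 kcal/mol barrier in free energy (harmonic, 1 atm) above the separated molecules at ωB97M-V/def2-TZVP//B3LYP-D3(BJ)/def2-SVP in the gas phase. A free energy also depends on the reference concentration. The standard state of a free energy for a dissolved species is a concentration of one mole per litre, in place of the pressure of one atmosphere used for an ideal gas. For that reference, the harmonic result is a 35.5 kcal/mol barrier in free energy (harmonic, 1 M) above the separated molecules at ωB97M-V/def2-TZVP//B3LYP-D3(BJ)/def2-SVP in the gas phase. The soft vibrations can be handled differently as well, and at the molar reference this yields a 35.9 kcal/mol barrier in free energy (low modes after Grimme, 1 M) above the separated molecules at ωB97M-V/def2-TZVP//B3LYP-D3(BJ)/def2-SVP in the gas phase. Back at the pressure reference, the same handling of the soft vibrations leaves a 37.8 kcal/mol barrier in free energy (low modes after Grimme, 1 atm) above the separated molecules at ωB97M-V/def2-TZVP//B3LYP-D3(BJ)/def2-SVP in the gas phase.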